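I begin with the frontier orbitals. To read them I have to name the two molecules. Partner A is `[N-:4]=[N+:9]=[CH:6]c1ccccc1`, which bears N4, C6 and N9, and partner B is `C[C:1](C)=[S:3]`, which bears C1 and S3. Partner A has the HOMO of partner A at -5.6 eV at B3LYP-D3(BJ)/def2-SVP and the LUMO of partner A at -1.7 eV at B3LYP-D3(BJ)/def2-SVP. Partner B has the HOMO of partner B at -5.8 eV at B3LYP-D3(BJ)/def2-SVP and the LUMO of partner B at -1.9 eV at B3LYP-D3(BJ)/def2-SVP. I keep these four orbitals in mind and turn to the drawing.

The step is `c1ccc([CH:6]=[N+:9]=[N-:4])cc1.C[C:1](C)=[S:3]>>C[C:1]1(C)[N:4]=[N:9][C@H:6](c2ccccc2)[S:3]1`. The step drawn here, read from left to right, is a 1,3-dipolar cycloaddition of a diazo compound to a thiocarbonyl group.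

Now I read the structures. Two bonds form: C6-S3 and N4-C1. S3-C1 drops to a single bond, and C6-N9 drops to a single bond. The product ring has five atoms: C1, S3, C6, N9 and N4. C6 carries a phenyl ring and one hydrogen. C1 carries two methyl groups. That leaves me with three questions. How long are the new bonds at the saddle point? Which partner gives electrons? How high is the climb, and where does it end?

I take the saddle point now. The optimised structure has 2.51 Å for C6-S3 and 2.17 Å for N4-C1 at the transition state, with a single imaginary frequency of 331i cm-1. In the product I find a C6-S3 distance of 1.85 Å at the product end of the path and an N4-C1 distance of 1.48 Å. I want a measure beyond distance. The charges are IAO charges and the bond orders are of Wiberg's kind, in the IAO basis, at B3LYP-D3(BJ)/def2-SVP. At the saddle point I read C6-S3 with a bond order of 0.30 at the transition state and N4-C1 with a bond order of 0.33. How far along is that? C6-S3 stands at 31% of its change in bond order, and N4-C1 stands at 33% of its change in bond order. Which of the two has come further? At the transition state, N4-C1 and C6-S3 are about equally far along. And the bonds already there? I read C6-N9 with a bond order of 1.30 at the transition state, S3-C1 with a bond order of 1.50 and N4-N9 with a bond order of 2.24. Where does that place the saddle point between the two ends? The saddle point is early, and along the path the bonds change in one stage.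

Now the electrons. I go back to my orbitals and pair them across the two partners. The gap from the HOMO of partner A to the LUMO of partner B at B3LYP-D3(BJ)/def2-SVP, 3.7 eV, is smaller than the gap from the HOMO of partner B to the LUMO of partner A at B3LYP-D3(BJ)/def2-SVP, 4.1 eV. Does the charge run that way? Partner A has given up 0.16 e of charge at the transition state, and partner B has taken up 0.16 e of charge at the transition state.

Now the energy. What follows is electronic energy at PBE0-D3(BJ)/def2-TZVP on geometries from B3LYP-D3(BJ)/def2-SVP in the gas phase wherever nothing else is named, with each barrier counted from the complex of the two partners. How high is the climb? The calculation gives a barrier of 7.9 kcal/mol in electronic energy above the complex of the two partners at PBE0-D3(BJ)/def2-TZVP//B3LYP-D3(BJ)/def2-SVP in the gas phase. What does it cost to bend each partner into shape? The electronic distortion energy of partner A at B3LYP-D3(BJ)/def2-SVP in the gas phase, 14.9 kcal/mol, is larger than that of partner B, 5.7 kcal/mol. I set that cost against the attraction between the bent partners. The 14.9 kcal/mol of electronic energy to distort partner A, the 5.7 kcal/mol of electronic energy to distort partner B and the electronic interaction energy of -18.0 kcal/mol between them add up to the barrier of 2.6 kcal/mol in electronic energy above the separated molecules at B3LYP-D3(BJ)/def2-SVP in the gas phase. Where does the step end? It closes with a -27.6 kcal/mol reaction energy in electronic energy between the minima at the two ends of the path at PBE0-D3(BJ)/def2-TZVP//B3LYP-D3(BJ)/def2-SVP in the gas phase.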